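I begin at the reactant end of the path, with every bond as drawn on the left. The reaction as drawn is `CCC(=O)[C:3]#[N+:8][S-:2].CC(C)(C)[C:7]#[CH:6]>>CCC(=O)[c:3]1[n:8][s:2][cH:6][c:7]1C(C)(C)C`. I read the left side atom by atom. C3 carries the carbonyl group, and that group carries an ethyl group. C3 is triply bonded to N8. N8 has the formal positive charge and is bonded to S2, which has the formal negative charge. In the other molecule, C6 is the alkyne carbon with the hydrogen, and C7 carries the tert-butyl group. As drawn, from left to right, this step is a 1,3-dipolar cycloaddition of a nitrile sulfide to an alkyne.

Now the right side. Two bonds form: C3-C7 and S2-C6. The product holds a five-membered ring. I trace it: C3, N8, S2, C6, C7 and back to C3. C3-N8 is drawn triple on the left, and C7-C6 is drawn triple too. Both stand in the ring on the right. Nothing leaves. C6 keeps its hydrogen, C3 keeps the carbonyl group, and C7 keeps the tert-butyl group. That is my map of the atoms, and I commit to it.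

I need my terms fixed next. Charges are IAO charges and bond orders are Wiberg bond orders in the IAO basis. What follows is electronic energy at B3LYP-D3(BJ)/def2-SVP in the gas phase wherever nothing else is named, with each barrier counted from the complex of the two partners.

I take the open questions one at a time as I walk the path. Where does the transition state lie? The transition state lies at 26% of the stretch of the path in which the bonds change. How far have the bonds come there? Judged by how far the bond changes have come, the transition state is early.

The atoms to watch are C3 and C7, then S2 and C6. 26% into the stretch of the path in which the bonds change, the electronic energy at B3LYP-D3(BJ)/def2-SVP in the gas phase stands at 15.9 kcal/mol above the complex of the two partners; C3-C7 is 2.44 Å long (bond order 0.23), S2-C6 is 2.66 Å long (0.24).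

How high is the climb? The path crosses a 15.9 kcal/mol barrier in electronic energy above the complex of the two partners at B3LYP-D3(BJ)/def2-SVP in the gas phase. Beside it stands a 19.2 kcal/mol barrier in electronic energy above the complex of the two partners at ωB97M-V/def2-TZVP//B3LYP-D3(BJ)/def2-SVP in the gas phase.

Do the two new bonds change together or one after the other? At the transition state, S2-C6 and C3-C7 are about equally far along. How many stages does the path have? Along the path the bonds change in one stage. And where does each new bond reach its midpoint? C3-C7 reaches half of its change at 49% of the stretch of the path in which the bonds change, and S2-C6 reaches half of its change at 49% of that stretch.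

I move on to the far part of the stretch. I keep my eyes on C3-C7 and S2-C6. 97% into the stretch of the path in which the bonds change, the electronic energy at B3LYP-D3(BJ)/def2-SVP in the gas phase stands at 57.3 kcal/mol below the complex of the two partners; C3-C7 is 1.53 Å long (bond order 1.14), S2-C6 is 1.85 Å long (1.11).

The point at 97% of that stretch is not the path's end: its energy stands 16.9 kcal/mol above the minimum at the product end of the path. The calculation gives a reaction energy in electronic energy between the minima at the two ends of the path at B3LYP-D3(BJ)/def2-SVP in the gas phase that comes to -74.2 kcal/mol. B3LYP-D3(BJ)/def2-SVP puts this step's reaction energy too high: on the same geometries ωB97M-V/def2-TZVP gives -82.4 kcal/mol.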